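The forecaster thought at once that nothing here would come cheaply. The starting material is the bridged ether `O[C@@H]1[C@H]2C=[CH:8][C@@H:1]1[O:9]2`, with an oxygen bridge, an alkene in the ring and a hydroxyl group on the one-carbon bridge. The product drawn is `O[C@@H]1[C@@H](C=[CH2:8])[O+:9]=[C-:1]1`, a four-membered ring that holds the oxygen and carries a vinyl group. To get from one to the other, C1-C8 breaks, C1-H1 breaks, and C8-H1 forms. The three reacting atoms, C1, H1 and C8, make up a ring of three atoms at the transition state. C1 ends with two neighbours only, and the drawing gives it a negative formal charge beside a positive O9.

The forecaster reasoned that a strong carbon-carbon bond and a carbon-hydrogen bond would have to be paid for, and that only one new carbon-hydrogen bond would come back. It reasoned that the two-coordinate carbon, helped only by the lone pair of the neighbouring oxygen, would remain as an energetic debt. The hydroxyl group was expected to stay a spectator. Opening the bicycle was expected to give back something, but the forecaster judged that this would not offset the cost of the new carbon centre. From this the forecaster concluded that the barrier should be of the order of a strong bond dissociation.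

On geometry, the forecaster argued that the product would lie well above the starting material, so the transition state should look like the product. It expected that the ring bond from C1 to C8 would have to be largely pulled apart to let the hydrogen be handed over. The hydrogen itself was expected to be clearly stretched away from C1 at that point.

Now to the calculated geometry. The starting material has a C1-C8 distance of 1.52 Å at the reactant end of the path and a C1-H1 distance of 1.10 Å. At the saddle point the calculation gives C8-H1 at 1.53 Å and C1-H1 at 1.21 Å and C1-C8 at 2.24 Å at the transition state. The hydrogen can be placed by one comparison: C8-H1 at the transition state, 1.53 Å, is longer than C1-H1, 1.21 Å. The new bond to C8 ends with a C8-H1 distance of 1.09 Å at the product end of the path.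

Distances tell one part of it, and bond orders tell how much bonding is left. For these, the bond orders are of Wiberg's kind, in the IAO basis and the charges are IAO charges, at B3LYP-D3(BJ)/def2-SVP. The calculation gives C1-C8 with a bond order of 0.54 at the transition state, C1-H1 with a bond order of 0.66 and C8-H1 with a bond order of 0.26. The bond from C1 to the ring oxygen also takes part, and the calculation shows C1-O9 with a bond order of 1.15. As shares of each bond's own change, C1-C8 stands at 47% of its change in bond order, and C1-H1 stands at 29% of its change in bond order. For the new bond, C8-H1 stands at 28% of its change in bond order. Over the set, the three forming and breaking bonds have made 35% of their change in bond order on average. The calculation also finds that the path has a single stage.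

What moves at the top of the hill is a separate question. The saddle point has a single imaginary frequency of 1163i cm-1. Within that motion, of the stretching of the three forming and breaking bonds in the imaginary mode, C8-H1 makes up 82%, whereas of the stretching of the three forming and breaking bonds in the imaginary mode, C1-C8 makes up 1%.

The charges on the three atoms can be followed as well. The calculation starts from 0.06 e on C1 at the reactant end of the path and -0.16 e on C8. At the saddle point it gives -0.05 e on C1 at the transition state and -0.23 e on C8.

That leaves the energies. For these, the level is ωB97M-V/def2-TZVP//B3LYP-D3(BJ)/def2-SVP in the gas phase and the energies are given in electronic energy, unless something else is named; a barrier is counted from the minimum at the reactant end of the path. The calculation gives a barrier of 77.2 kcal/mol in electronic energy above the minimum at the reactant end of the path at ωB97M-V/def2-TZVP//B3LYP-D3(BJ)/def2-SVP in the gas phase. For the step as a whole it gives a reaction energy of 37.4 kcal/mol in electronic energy between the minima at the two ends of the path at ωB97M-V/def2-TZVP//B3LYP-D3(BJ)/def2-SVP in the gas phase.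

The guesses can now be taken one at a time. On the height of the climb, the blind forecast of 78.0 kcal/mol for the barrier in electronic energy above the minimum at the reactant end of the path at ωB97M-V/def2-TZVP//B3LYP-D3(BJ)/def2-SVP in the gas phase came out 0.8 kcal/mol too high, which counts as a hit. On the ring bond, the blind forecast of 2.20 Å for C1-C8 at the transition state came out 0.04 Å too short, which counts as a hit. On the hydrogen's old bond, the forecast of 1.40 Å for C1-H1 came out 0.19 Å too long. On where the saddle point sits along the path, the blind forecast that the transition state would be late does not hold: the saddle point is early.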